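The eye goes at once to the five-membered ring on the left of `O=[c:4]1[o:3][c:6](-c2cccc(Cl)c2)[n:5][n:7]1C1CC1>>O=[C:4]=[O:3].Clc1cccc([C:6]#[N+:5][N-:7]C2CC2)c1`.

As drawn, from left to right, this step is a loss of carbon dioxide from a 1,3,4-oxadiazol-2(3H)-one to a nitrile imine.

In that ring C4 carries the carbonyl oxygen and is bonded to O3 and N7. C6 carries the chlorophenyl group and is bonded to O3 and N5, while N7 carries the cyclopropyl group. Two ring bonds break, C6-O3 and N7-C4. Carbon dioxide takes away C4 and O3, and C6, N5 and N7 remain as the nitrile imine.

The forecaster thought of this ring as falling apart in a single event. The forecaster reasoned that the step should be strongly uphill because the ring should be a stable one and the nitrile imine a high-energy dipole. It expected the aryl ring to stabilise that dipole only modestly, and it expected the cyclopropyl group on N7 to help a little as a mild donor. The forecaster judged that the step should need strong heating. The forecaster reasoned that a strongly uphill step of this kind should have a late transition state. Both breaking bonds should then already be long, and the carbon dioxide unit should be approaching linearity. The forecaster assumed that C6-O3 would be slightly shorter than N7-C4 at that point.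

Turning to the calculation, the ring at the start of the path has a C6-O3 distance of 1.36 Å at the reactant end of the path and an N7-C4 distance of 1.37 Å. The saddle point of the step carries a single imaginary frequency of 228i cm-1. Its optimised geometry has a C6-O3 distance of 2.46 Å at the transition state. The forecast of 1.95 Å for C6-O3 proved 0.51 Å too short. The second breaking bond comes with an N7-C4 distance of 1.68 Å. The forecast of 2.05 Å for N7-C4 proved 0.37 Å too long.

For the question of how far each bond has come, the bond orders are of Wiberg's kind, in the IAO basis and the charges are IAO charges, at B3LYP-D3(BJ)/def2-SVP. The two breaking bonds stand at a C6-O3 bond order of 0.12 at the transition state and an N7-C4 bond order of 0.59. C6-O3 has covered 89% of the way to its product bond order, and N7-C4 has covered 49% of the way to its product bond order. On average the two breaking bonds stand at 69% of their change in bond order. The blind forecast that the transition state would be late holds: the transition state is late.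

On the sequence of events, at the transition state, C6-O3 is further along than N7-C4, and along the path C6-O3 changes before N7-C4. Along the path the bonds change in one stage. C6-O3 makes up 69% of the stretching of the two breaking bonds in the imaginary mode, and N7-C4 makes up 31% of the stretching of the two breaking bonds in the imaginary mode. Inside the two departing fragments, the same structure shows a C6-N5 bond order of 2.19 at the transition state, a C4-O3 bond order of 1.59 and an N5-N7 bond order of 1.28. The ring oxygen appears as O3 with a charge of -0.31 e at the reactant end of the path and as O3 with a charge of -0.52 e at the transition state.

What remains is the energy of the step. For the energies, the setting, unless another is named: free energy (harmonic, 1 M), ωB97M-V/def2-TZVP//B3LYP-D3(BJ)/def2-SVP, the gas phase, with a barrier measured from the minimum at the reactant end of the path. The overall step comes with a reaction energy of 39.6 kcal/mol between the minima at the two ends of the path, in free energy (harmonic, 1 M) at ωB97M-V/def2-TZVP//B3LYP-D3(BJ)/def2-SVP in the gas phase. Crossing the saddle point takes a barrier of 56.5 kcal/mol above the minimum at the reactant end of the path, in free energy (harmonic, 1 M) at ωB97M-V/def2-TZVP//B3LYP-D3(BJ)/def2-SVP in the gas phase. The blind forecast of 38.0 kcal/mol for the barrier in free energy (harmonic, 1 M) above the minimum at the reactant end of the path at ωB97M-V/def2-TZVP//B3LYP-D3(BJ)/def2-SVP in the gas phase proved 18.5 kcal/mol too low.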